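What sits on or next to the reacting atoms in `C[C@@H:7]1[CH:6]=[C:1](OC(F)(F)F)[CH2:5][C:3](=O)[O:2]1>>C/[CH:7]=[CH:6]/[C:1](OC(F)(F)F)=[CH2:5].O=[C:3]=[O:2]`? A methyl group stands on C7, which also carries the ring oxygen O2. A trifluoromethoxy group stands on C1, and C1 is joined to the methylene carbon C5. C3 is the carbonyl carbon, bonded to C5 and O2. Which bonds have to change? C5-C3 and C7-O2 break, and C1-C6 drops to a single bond. C5-C1, C6-C7 and O2-C3 each rise to a double bond.

As drawn, from left to right, this step is a retro-hetero-Diels-Alder loss of carbon dioxide from a 3,6-dihydro-2-pyranone to a diene.

From these groups one would expect the methyl group on C7 to help the C7-O2 bond as it stretches. The forecaster reasoned that the oxygen lone pairs of the trifluoromethoxy group should donate into the emerging diene and should lower the barrier against an unsubstituted ring. The forecaster reasoned that carbon dioxide and a new conjugated diene should pay for the two lost sigma bonds, so that the step should release electronic energy.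

Before any number, what exactly is being counted? Unless something else is named, an energy here is an electronic energy at ωB97M-V/def2-TZVP on geometries from B3LYP-D3(BJ)/def2-SVP in the gas phase, and a barrier is counted from the reactant at its lowest located minimum. How high is the climb, then? The calculation gives a 38.1 kcal/mol barrier in electronic energy above the reactant at its lowest located minimum at ωB97M-V/def2-TZVP//B3LYP-D3(BJ)/def2-SVP in the gas phase. The blind forecast of 36.0 kcal/mol for the barrier in electronic energy above the reactant at its lowest located minimum at ωB97M-V/def2-TZVP//B3LYP-D3(BJ)/def2-SVP in the gas phase was 2.1 kcal/mol too low.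

Is that the only figure that can honestly be quoted? Once vibrations enter, next comes a 35.7 kcal/mol barrier in electronic energy with zero-point energy above the reactant at its lowest located minimum at ωB97M-V/def2-TZVP//B3LYP-D3(BJ)/def2-SVP in the gas phase. The enthalpy of activation is the difference in heat content between the saddle point and the reactant, with zero-point and thermal energy included. For this step the figure is a 35.9 kcal/mol barrier in enthalpy above the reactant at its lowest located minimum at ωB97M-V/def2-TZVP//B3LYP-D3(BJ)/def2-SVP in the gas phase. One further question concerns temperature and disorder, and the answer is a 36.1 kcal/mol barrier in free energy (harmonic, 1 atm) above the reactant at its lowest located minimum at ωB97M-V/def2-TZVP//B3LYP-D3(BJ)/def2-SVP in the gas phase. Does the standard state change anything? The calculation has a 36.1 kcal/mol barrier in free energy (harmonic, 1 M) above the reactant at its lowest located minimum at ωB97M-V/def2-TZVP//B3LYP-D3(BJ)/def2-SVP in the gas phase. And the low modes? With their other treatment there is a 35.6 kcal/mol barrier in free energy (low modes after Grimme, 1 atm) above the reactant at its lowest located minimum at ωB97M-V/def2-TZVP//B3LYP-D3(BJ)/def2-SVP in the gas phase, and beside it a 35.6 kcal/mol barrier in free energy (low modes after Grimme, 1 M) above the reactant at its lowest located minimum at ωB97M-V/def2-TZVP//B3LYP-D3(BJ)/def2-SVP in the gas phase.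

What if only the method is exchanged? Keeping the structures of the saddle point and of the minima on both sides as B3LYP-D3(BJ)/def2-SVP gave them, the barrier in electronic energy above the reactant at its lowest located minimum in the gas phase is 33.0 kcal/mol at B3LYP-D3(BJ)/def2-SVP, 32.8 kcal/mol at B3LYP/6-31G(d), 37.5 kcal/mol at PBE0-D3(BJ)/def2-SVP, 37.0 kcal/mol at ωB97X-D/def2-TZVP and 38.1 kcal/mol at ωB97M-V/def2-TZVP. How far does each stand from the level of the geometries? In electronic energy in the gas phase, the change from B3LYP-D3(BJ)/def2-SVP to PBE0-D3(BJ)/def2-SVP//B3LYP-D3(BJ)/def2-SVP raises the barrier, counted from the reactant at its lowest located minimum, by 4.4 kcal/mol. Likewise, in electronic energy in the gas phase, the change from B3LYP-D3(BJ)/def2-SVP to ωB97X-D/def2-TZVP//B3LYP-D3(BJ)/def2-SVP raises the barrier, counted from the reactant at its lowest located minimum, by 4.0 kcal/mol. The remaining comparison is this: in electronic energy in the gas phase, the change from B3LYP-D3(BJ)/def2-SVP to B3LYP/6-31G(d)//B3LYP-D3(BJ)/def2-SVP moves the barrier, counted from the reactant at its lowest located minimum, by 0.2 kcal/mol, which counts as about the same.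

And a surrounding continuum? Going from the gas phase to a conductor-like polarizable continuum model of acetonitrile at B3LYP-D3(BJ)/def2-SVP, in electronic energy, lowers the barrier, counted from the reactant at its lowest located minimum, by 3.3 kcal/mol, and going from the gas phase to the SMD (solvation model based on density) continuum model of acetonitrile at B3LYP-D3(BJ)/def2-SVP, in electronic energy, lowers the barrier, counted from the reactant at its lowest located minimum, by 2.3 kcal/mol. For the other solvent, going from the gas phase to a conductor-like polarizable continuum model of toluene at B3LYP-D3(BJ)/def2-SVP, in electronic energy, lowers the barrier, counted from the reactant at its lowest located minimum, by 1.7 kcal/mol, and going from the gas phase to the SMD (solvation model based on density) continuum model of toluene at B3LYP-D3(BJ)/def2-SVP, in electronic energy, moves the barrier, counted from the reactant at its lowest located minimum, by 0.8 kcal/mol, which counts as about the same.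

Where does the step lead? The calculation places its end at a reaction energy of -0.3 kcal/mol in electronic energy between the minima at the two ends of the path at ωB97M-V/def2-TZVP//B3LYP-D3(BJ)/def2-SVP in the gas phase, and beside that stands a reaction energy of -1.0 kcal/mol in electronic energy between the minima at the two ends of the path at B3LYP-D3(BJ)/def2-SVP in the gas phase. A further count of the same step gives a reaction energy of 0.7 kcal/mol in electronic energy between the separate, relaxed molecules of the two sides at ωB97M-V/def2-TZVP//B3LYP-D3(BJ)/def2-SVP in the gas phase. The blind forecast of -7.0 kcal/mol for the reaction energy in electronic energy between the separate, relaxed molecules of the two sides at ωB97M-V/def2-TZVP//B3LYP-D3(BJ)/def2-SVP in the gas phase was 7.7 kcal/mol too low.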